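`COc1cc(OC)c2c(-c3ccc(Cl)cc3)[c:2]([C:1](=O)[N:3]3[CH2:5][CH2:8][O:6][CH2:4][CH2:7]3)[nH]c2c1`

The part that moves is the morpholine ring, the chain C7-C4-O6-C8-C5-N3 closed by the bond N3-C7. The molecule is `COc1cc(OC)c2c(-c3ccc(Cl)cc3)[c:2]([C:1](=O)[N:3]3[CH2:5][CH2:8][O:6][CH2:4][CH2:7]3)[nH]c2c1`. O6 sits opposite N3, and N3 is bonded to the carbonyl carbon C1, which joins the ring to C2 of the indole. The neighbouring indole carbon carries the chlorophenyl group, and the benzene ring of the indole carries the methoxy groups. What happens here is a morpholine ring leaving its chair. The two minima are a chair and a twist-boat. The opposite chair lies beyond this step and was left out.

The forecaster began from the cost of taking a saturated carbocycle from its chair to a twist-boat, with a half-chair-like barrier on the way and an intermediate part way up. It judged that O6, which carries no hydrogens and has shorter bonds to C4 and C8, would make eclipsing around those bonds cheaper. It also reasoned that N3, held nearly flat by its bond to the carbonyl carbon C1, already has small ring torsions about its bonds to C5 and C7, leaving the ring partly prepared for the distortion. Against this it weighed the strain between the amide plane and the equatorial hydrogens on C5 and C7, which the twist form can either relieve or worsen. It thought the crowded indole and its chlorophenyl neighbour would twist the amide out of the indole plane but hardly touch the far side of the ring. It gave the shifting dipole of the ring oxygen little weight in the gas phase. It therefore committed to a barrier and a twist-boat both somewhat below the carbocycle values.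

Barriers are gas-phase electronic energies above the starting form. OrbMol v2 mimics ωB97M-V/def2-TZVPD; it is a neural network potential and no DFT calculation; only one starting conformer was followed. The calculation finds a climb of 11.1 kcal/mol to the saddle point. The second minimum sits 5.2 kcal/mol above the first. The path also carries 5.9 kcal/mol for the reverse step. The total pucker of the ring goes from 0.56 Å in the chair to 0.56 Å at the saddle point and to 0.73 Å in the twist-boat. The sum of the three bond angles at N3 goes from about 355° in the chair to 356° at the saddle point and to about 360° in the twist-boat. The departure from flat about C1-N3 measures about 5° at the saddle point. Turning to the verdicts, the guess for the barrier, 9.5 kcal/mol, lay 1.6 kcal/mol too low. On end minus start the forecaster said 4.6 kcal/mol, which is 0.6 kcal/mol too low.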